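`[H]/N=[CH:8]/C.C[C:4](N)=[O:7]`

Which bonds have to be made and broken among C4, O7, C8 and H8? Take the reaction as drawn: `[H]/N=[CH:8]/C.C[C:4](N)=[O:7]>>[H]/N=[C:8](/C)[C:4](C)(N)[OH:7]`. The bonds that change in this step: a carbon-carbon bond forms, a hydrogen-oxygen bond forms, a carbon-hydrogen bond breaks and a carbon-oxygen double bond becomes a single bond; the members of its class, steps that start from two molecules, drawn from a public data set and recomputed here, share this pattern. For the class it counts which bonds change and which of them share an atom, nothing else in the molecules; no member has more than 10 non-hydrogen atoms.

What are the two molecules? The one that holds C8 is an imine: C8 bears a methyl group and the hydrogen H8, and a double bond joins it to a nitrogen that carries one hydrogen. The one that holds C4 is acetamide: C4 bears a methyl group and an amino group, and a double bond joins it to O7. The imine brings three non-hydrogen atoms, the amide brings four, and neither molecule carries a formal charge as drawn. Where does H8 end up? On O7. You can now name all four changes: C8-H8 breaks, O7-H8 forms, C4-C8 forms, and C4-O7 drops to a single bond. At the saddle point the reacting atoms C4, C8, O7 and H8 form a ring of four atoms. What is new in the product? C4 now bears a methyl group, an amino group, a hydroxyl group made of O7 and the former H8, and C8. C8 bears C4 in the place of H8.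

The two barriers told here count from the separated molecules; in this class two molecules meet at the saddle point; all at B3LYP-D3(BJ)/def2-SVP in the gas phase, the geometries and harmonic frequencies too. The energy that vibrations keep at absolute zero, the zero-point energy, differs between starting point and saddle point: that difference is added to the electronic barrier. In electronic energy the barrier is 70.1 kcal/mol, with zero-point energy 68.2 kcal/mol: this step's correction comes to -1.9 kcal/mol. Four in five of 86 counted steps of the class show a correction from -2.9 kcal/mol to -1.0 kcal/mol, median -2.0 kcal/mol; this step's correction lies inside that range. With only the electronic barrier of a further step in hand: take off 2.0 kcal/mol, keep 1.0 kcal/mol as margin; at least four of five counted steps lay inside. Here: 70.1 kcal/mol less 2.0 kcal/mol leaves 68.1 kcal/mol, against 68.2 kcal/mol computed: 0.1 kcal/mol apart, inside the margin.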